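The bonds to be made and broken are named by the labels of `C[C:3]12CO[C:6]1(N)[N:5]2[CH3:7]>>C[C:3]1([CH3:7])CO[C:6](N)=[N:5]1`: C3-C7 forms, C3-C6 and C7-N5 break, and C6-N5 rises to a double bond. The bonds that change in this step: a carbon-carbon bond forms, a carbon-carbon bond breaks, a carbon-nitrogen bond breaks and a carbon-nitrogen single bond becomes a double bond; the members of its class, steps that start from one molecule, drawn from two public data sets and recomputed here, share this pattern. In the steps of one class the same bonds change and the same ones share an atom; the members have at most 10 non-hydrogen atoms. The reactant is a fused bicycle of two small rings that share the C3-C6 bond. Its three-membered ring holds C3, C6 and N5, and its four-membered ring holds C3, C6, the ring oxygen and a methylene carbon. C3 is a quaternary carbon: it bears a methyl group and is bonded to the methylene carbon, C6 and N5. C6 bears an amino group and the ring oxygen besides its bonds to C3 and N5. N5 is a tertiary nitrogen, and its third substituent is the methyl group whose carbon is C7. At the saddle point C3, C7, N5 and C6 form a ring of four atoms. The product has a single five-membered ring of C3, the methylene carbon, the ring oxygen, C6 and N5. In it C3 bears two methyl groups, C6 bears the amino group and the ring oxygen and is double-bonded to N5, and N5 bears no methyl group. Both barriers are electronic energies in the gas phase, counted from the minimum at the reactant end of the path, on geometries from B3LYP-D3(BJ)/def2-SVP. 89.0 kcal/mol at B3LYP/def2-SVP, 88.0 kcal/mol at B3LYP-D3(BJ)/def2-SVP: this step's barrier moves by -1.0 kcal/mol between the two. Of its class 162 steps are computed alike: for them that move has a median of -0.6 kcal/mol, and eight of ten lie between -1.7 kcal/mol and +0.2 kcal/mol: this step lies inside that span. The class's median move, -0.6 kcal/mol, is smaller than the allowance, so it is the allowance that counts; take the barrier at B3LYP/def2-SVP of a next step computed alike and add the median of its class; the barrier at B3LYP-D3(BJ)/def2-SVP should lie within 1.1 kcal/mol of that: the sum lay that near in eight of ten or more of the steps counted. Taken as it is, this step's barrier at B3LYP/def2-SVP misses the one at B3LYP-D3(BJ)/def2-SVP by 1.0 kcal/mol; adding the median gives 88.4 kcal/mol and leaves 0.4 kcal/mol: within the allowance. This step belongs to the 162 steps counted.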